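We begin with what the forecaster could see: the structures, the bonds that change, the level and the medium. It saw no number of the calculation, and no length or energy stood on its board.

Let us put the reaction up: `CC(=O)[CH2:6][C@H:9](C(F)(F)F)[O:5][C:7](C)=[O:1]>>CC(=O)/[CH:6]=[CH:9]/C(F)(F)F.C[C:7](=[O:5])[OH:1]`.

As drawn, from left to right, this step is an ester pyrolysis (syn elimination of an acid from a carboxylic or carbonic ester).

Let us read the left side together. C9 carries the trifluoromethyl group, one hydrogen and the ester oxygen O5. O5 is joined to C7, and C7 bears a methyl group and the carbonyl oxygen O1. C6 stands between C9 and the ketone carbonyl, and H6 is one of its two hydrogens. On the right side the former H6 sits on O1, C9 has lost O5, and C6 and C9 share a double bond. We write that H6-O1 forms, H6-C6 breaks and C9-O5 breaks. C6-C9 rises to a double bond, O5-C7 rises to a double bond, and C7-O1 drops to a single bond. At the transition state the reacting atoms form a ring of six atoms: H6, C6, C9, O5, C7 and O1.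

What would somebody make of this with no computer at hand? The forecaster reasoned that the ketone beside C6 would make H6 acidic and easy to hand to O1. It argued that this would lower the barrier. The trifluoromethyl group on C9 should destabilise any positive charge building up at C9 during the stretch of C9-O5. The forecaster judged that conjugation of the forming C6-C9 double bond with the ketone carbonyl would stabilise the transition state somewhat. The forecaster inferred a figure for the barrier from these effects. The forecaster pictured H6 between C6 and O1 at the transition state. It expected H6-C6 and C9-O5 both to be stretched, each to a length that it named. The transition state should be central.

Now we turn to the calculation, and we take H6-C6 on its own. The calculation has H6-C6 at 1.10 Å at the reactant end of the path, and then H6-C6 at 1.53 Å at the transition state. The forecast of 1.36 Å for H6-C6 was 0.17 Å too short.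

The bond from C9 to the ester oxygen comes next. The optimised path begins with C9-O5 at 1.43 Å at the reactant end of the path and reaches C9-O5 at 1.74 Å at the transition state. The forecast of 2.02 Å for C9-O5 was 0.28 Å too long.

At the other end of the moving hydrogen we find H6-O1 at 1.12 Å, and the path ends with H6-O1 at 0.97 Å at the product end of the path. The four atoms H6, C6, C9 and O5 give an angle H6-C6-C9-O5 of -7° at the transition state.

Lengths alone leave open how far each bond has come. For that question we need one convention: bond orders are Wiberg bond orders in the IAO basis and charges are IAO charges, at B3LYP-D3(BJ)/def2-SVP. The three bonds drawn as forming or breaking stand at an H6-O1 bond order of 0.54 at the transition state, an H6-C6 bond order of 0.28 and a C9-O5 bond order of 0.54. The bond order of C9-O5 at the transition state, 0.54, is larger than that of H6-C6, 0.28. Further round the ring we find a C6-C9 bond order of 1.24 at the transition state, an O5-C7 bond order of 1.43 and a C7-O1 bond order of 1.39.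

We can also follow the moving hydrogen by its charge. We set H6 with a charge of 0.16 e at the reactant end of the path beside H6 with a charge of 0.32 e at the transition state. Its partner on the carbon side offers C6 with a charge of -0.31 e at the reactant end of the path beside C6 with a charge of -0.43 e at the transition state.

Now we place the transition state along the path. H6-O1 has made 66% of its change in bond order. H6-C6 has made 70% of its change in bond order. C9-O5 has made 42% of its change in bond order. On average the three forming and breaking bonds stand at 59% of their change in bond order. The blind forecast that the transition state would be central holds: the saddle point is central.

The path has a single stage.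

That leaves the energy, and here we fix the convention: unless something else is named, barriers are counted from the minimum at the reactant end of the path and given in electronic energy, in the gas phase, at ωB97M-V/def2-TZVP//B3LYP-D3(BJ)/def2-SVP. For the whole step the calculation gives a 10.1 kcal/mol reaction energy in electronic energy between the minima at the two ends of the path at ωB97M-V/def2-TZVP//B3LYP-D3(BJ)/def2-SVP in the gas phase. The climb itself is a barrier that comes to 40.1 kcal/mol in electronic energy above the minimum at the reactant end of the path at ωB97M-V/def2-TZVP//B3LYP-D3(BJ)/def2-SVP in the gas phase. The blind forecast of 37.0 kcal/mol for the barrier in electronic energy above the minimum at the reactant end of the path at ωB97M-V/def2-TZVP//B3LYP-D3(BJ)/def2-SVP in the gas phase was 3.1 kcal/mol too low.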